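`[F:3][C:7][F:8].CC(C)(c1ccccc1F)[C:5]#[CH:4]`

Take the bonds C7-C4 and C7-C5: where do they have to be made, and what has to give way to make them? Start from the reaction as drawn, with labels on the reacting atoms: `[F:3][C:7][F:8].CC(C)(c1ccccc1F)[C:5]#[CH:4]>>CC(C)(c1ccccc1F)[C:5]1=[CH:4][C@@:7]1([F:3])[F:8]`. As drawn, from left to right, this step is an addition of a singlet carbene to an alkyne (a cyclopropene forms).

Read the two partners one at a time. What is the carbene? It is `[F:3][C:7][F:8]`, a single carbon, C7, bonded to two atoms, F3 and F8. You find no hydrogen on it and no carbon substituent. And the alkyne? It is `[CH:4]#[C:5]C(C)(C)c1ccccc1F`, and its triple bond runs between C4 and C5. C4 is the terminal carbon and bears one hydrogen. C5 is the internal carbon and bears a quaternary carbon. That quaternary carbon carries two methyl groups and a benzene ring, and the ring has a fluorine on the position next to its point of attachment.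

Which bonds change? C7-C4 forms and C7-C5 forms, in the same step, so C7 ends up joined to both alkyne carbons. C4-C5 drops from a triple to a double bond. What breaks? As drawn, nothing does: every atom of the two reactants stays in the product.

What is new in the product? It has a three-membered ring made of C4, C5 and C7, with the double bond inside the ring. C7 now has four bonds, two to ring carbons and two to F3 and F8, while C4 keeps its hydrogen and C5 keeps its quaternary carbon.

Both barriers are electronic energies in the gas phase, counted from the separated molecules, on geometries from B3LYP-D3(BJ)/def2-SVP. This step's barrier reads 10.1 kcal/mol at M06-2X/def2-TZVP and 11.7 kcal/mol at ωB97M-V/def2-TZVP, a move by +1.6 kcal/mol. Among the 35 steps of its class computed alike the median move is +1.6 kcal/mol; between +1.0 kcal/mol and +1.9 kcal/mol lie eight of ten: this step lies inside that span. A next step of this class computed alike: its barrier at M06-2X/def2-TZVP plus the class's median, give or take 0.6 kcal/mol, is what to expect at ωB97M-V/def2-TZVP: it held in eight of ten or more of these steps. For this step the sum is 11.7 kcal/mol and the barrier at ωB97M-V/def2-TZVP 11.7 kcal/mol: 0.0 kcal/mol apart, within the allowance; taken as it is, the barrier at M06-2X/def2-TZVP misses that at ωB97M-V/def2-TZVP by 1.6 kcal/mol; this step is one of the 35 steps counted.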